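Which bonds are made and which are lost when `C[N+:1]([C-:5](c1ccoc1)[CH:6]=[CH2:3])=[CH2:8]>>C[N:1]1[C:5](c2ccoc2)=[CH:6][CH2:3][CH2:8]1` runs from left to right?

The bond to be made is C8-C3, while N1-C8 and C6-C3 each drop to a single bond. As drawn, from left to right, this step is a 1,5-electrocyclisation of a C-vinyl azomethine ylide.

Start with the reactant, an open chain with two formal charges. N1 carries the positive charge and three substituents: a methyl group, the methylene carbon C8, held by the double bond N1-C8, and C5, held by a single bond. C5 carries the negative charge and has no hydrogen. Its other two partners are a furan ring and the vinyl group made of C6 and C3. The furan ring is joined to C5 through a ring carbon that has no bond to the oxygen. C6 bears one hydrogen and stands between C5 and C3, and the terminal carbon C3 bears two hydrogens, as C8 does. The chain C8, N1, C5, C6, C3 runs through five atoms, with a methylene carbon at each end, and those two ends are the atoms that join.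

In the product, the new bond C8-C3 closes a five-membered ring of N1, C5, C6, C3 and C8. C5-C6 rises to a double bond inside that ring, and C5 bears the furan ring on the ring's outside. N1 now has three single bonds, one of them to its methyl group, so both formal charges are gone, and C3 and C8 are two neighbouring ring methylene carbons.

On geometries from B3LYP-D3(BJ)/def2-SVP throughout: electronic energies in the gas phase, with barriers from the reactant at its lowest located minimum. This step's barrier reads 10.9 kcal/mol at M06-2X/def2-TZVP and 9.0 kcal/mol at ωB97M-V/def2-TZVP, a move by -1.9 kcal/mol. For that change the class's median is -1.6 kcal/mol over 93 steps computed alike; eight of ten lie between -2.4 kcal/mol and -1.4 kcal/mol; this step lies inside that span. For a next step of this class computed alike: add the class's median to the barrier at M06-2X/def2-TZVP and allow for 0.8 kcal/mol: in eight of ten or more of these steps the sum lay that near the barrier at ωB97M-V/def2-TZVP. This step's own sum, 9.3 kcal/mol, misses its barrier at ωB97M-V/def2-TZVP by 0.3 kcal/mol: within the allowance; without the median added the miss is 1.9 kcal/mol; this step is itself among the 93 steps counted.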